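`C=C(C)[C:1]1([OH:7])[O:5][CH:8]1N`

Let us take this one slowly, and start with the ring in which everything happens. Four atoms make it up: C1, O5, C8 and O7. You find all of them in the starting material `C=C(C)[C:1]1([OH:7])[O:5][CH:8]1N`. There C1, O5 and C8 make up a three-membered ring, an epoxide. C1 also carries the hydroxyl oxygen O7 and the isopropenyl group. C8 carries the amino group and a hydrogen.

Now look at the product, `C=C(C)[C:1](=[O:5])[CH:8](N)[OH:7]`. What is different? The hydroxyl group sits on C8, and O5 is the oxygen of a ketone at C1. Read the bonds off one by one. C8-O5 breaks, so the three-membered ring opens. C1-O7 breaks, and the hydroxyl group leaves C1. C8-O7 forms, and the same hydroxyl group arrives at the neighbouring carbon. C1-O5 rises to a double bond. The hydrogen on O7 stays on O7 throughout.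

That leaves you with questions which the drawings cannot answer. Do the three bonds change together or one after the other? Where on the path does the transition state lie? How high is the climb?

Two conventions before we walk: by bond order is meant the Wiberg bond order in the IAO basis, by charge the IAO charge. And for the energies, unless something else is named, an energy here is an electronic energy at B3LYP-D3(BJ)/def2-SVP in the gas phase, and a barrier is counted from the minimum at the reactant end of the path.

Begin near the reactant end and keep your eye on the epoxide bond at C8, with the hydroxyl group still at C1. The calculation finds that 25% into the stretch of the path in which the bonds change, the electronic energy at B3LYP-D3(BJ)/def2-SVP in the gas phase stands at 14.0 kcal/mol above the minimum at the reactant end of the path; C8-O7 is 2.39 Å long (bond order 0.05), C8-O5 is 2.04 Å long (0.42), C1-O7 is 1.43 Å long (0.89).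

So which bond goes first? In the calculation, along the path C8-O5 changes before C8-O7, and along the path C1-O7 lags behind C8-O5.

Next question: where is the top? The calculation finds that the transition state lies at 60% of the stretch of the path in which the bonds change. How high is it? For the climb the calculation gives a barrier of 21.6 kcal/mol in electronic energy above the minimum at the reactant end of the path at B3LYP-D3(BJ)/def2-SVP in the gas phase. With the second functional on the same geometry it gives a barrier of 23.0 kcal/mol in electronic energy above the minimum at the reactant end of the path at ωB97M-V/def2-TZVP//B3LYP-D3(BJ)/def2-SVP in the gas phase.

Now go on to the product end. Look at the hydroxyl oxygen and ask yourself which of the two carbons holds it there, and how far O5 stands from C8. The calculation finds that 99% into the stretch of the path in which the bonds change, the electronic energy at B3LYP-D3(BJ)/def2-SVP in the gas phase stands at -9.0 kcal/mol above the minimum at the reactant end of the path; C8-O7 is 1.49 Å long (bond order 0.84), C8-O5 is 2.36 Å long (0.06), C1-O7 is 2.12 Å long (0.10).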